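In `CO[C:8](=[CH2:6])/[CH:9]=[CH:1]/CCC/[CH:4]=[CH:2]/C>>CO[C:8]1=[CH:9][C@@H:1]2CCC[C@@H:4]2[C@@H:2](C)[CH2:6]1`, a methoxy group stands on C8, the carbon between C6, a methylene end, and C9. C6-C8 and C9-C1 are drawn as two conjugated double bonds. C1 carries a chain of three methylene groups, and that chain leads to C4. C4 is double-bonded to C2, and C2 bears a methyl group.

Which bonds have to change? Between the two sides of the drawing, C6-C2 forms and C1-C4 forms. C6-C8 drops to a single bond, C9-C1 drops to a single bond, and C2-C4 drops to a single bond. C8-C9 rises to a double bond, and the methoxy group stays on C8. The product as drawn holds a six-membered ring fused to a five-membered ring, and the methyl group stands on the six-membered ring. As drawn, from left to right, this step is an intramolecular Diels-Alder reaction.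

On which geometries do the energies stand? The saddle point and the minima on both sides were optimised at B3LYP-D3(BJ)/def2-SVP, and every other level in this account is a single point on those geometries. In the optimised saddle point, the two rings meet at a reacting carbon-carbon bond, and the ring fusion is cis.

What remains open is how far the barrier of this one step differs from level to level. Which way does it shift at each other level, and by how much? How high does it stand at each? The setting, unless another is named: electronic energy, B3LYP-D3(BJ)/def2-SVP, the gas phase, with a barrier measured from the reactant at its lowest located minimum.

The basis set is the thing to change next. Going from B3LYP-D3(BJ)/def2-SVP to B3LYP-D3(BJ)/def2-TZVP//B3LYP-D3(BJ)/def2-SVP, in electronic energy in the gas phase, raises the barrier, counted from the reactant at its lowest located minimum, by 2.9 kcal/mol.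

The remaining level has that basis set and another functional as well. Going from B3LYP-D3(BJ)/def2-SVP to ωB97X-D/def2-TZVP//B3LYP-D3(BJ)/def2-SVP, in electronic energy in the gas phase, raises the barrier, counted from the reactant at its lowest located minimum, by 6.6 kcal/mol.

How high, then, is the barrier itself at each of these levels? On the geometries optimised at B3LYP-D3(BJ)/def2-SVP, the saddle point's and those of the minima on both sides, the barrier in electronic energy above the reactant at its lowest located minimum in the gas phase comes to 27.6 kcal/mol at B3LYP-D3(BJ)/def2-SVP, 30.5 kcal/mol at B3LYP-D3(BJ)/def2-TZVP and 34.2 kcal/mol at ωB97X-D/def2-TZVP.

What about the energy of the product relative to the reactant, taken in the same order of levels? The step starts from a reaction energy that comes to -33.7 kcal/mol in electronic energy between the reactant and the product, each at its lowest located minimum at B3LYP-D3(BJ)/def2-SVP in the gas phase. Next in the order comes a reaction energy that comes to -27.7 kcal/mol in electronic energy between the reactant and the product, each at its lowest located minimum at B3LYP-D3(BJ)/def2-TZVP//B3LYP-D3(BJ)/def2-SVP in the gas phase. The remaining level closes the series with a reaction energy that comes to -36.6 kcal/mol in electronic energy between the reactant and the product, each at its lowest located minimum at ωB97X-D/def2-TZVP//B3LYP-D3(BJ)/def2-SVP in the gas phase.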